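Take the step as drawn, `N#CC[Se:9]CC#N.C[C:2](=[O:7])[O:6][OH:5]>>N#CC[Se:9](CC#N)=[O:5].C[C:2]([OH:7])=[O:6]`, and look at which groups sit on or next to its reacting atoms. As drawn, from left to right, this step is an oxidation of a selenide to the selenoxide by a peracid. On the left you have `N#CC[Se:9]CC#N`, where each of the two arms on Se9 is a methylene carrying a cyano group. Beside it stands `C[C:2](=[O:7])[O:6][OH:5]`: a methyl group sits on C2, C2 carries O7 by a double bond and O6 by a single bond, and O6 leads on to O5, the oxygen that bears H5. Then read the right side: you find `N#CC[Se:9](=[O:5])CC#N`, the selenoxide, and `C[C:2](=[O:6])[OH:7]`, which is acetic acid. Which bonds are new on the product side? Se9-O5 forms, and H5-O7 forms. Which are gone? O5-O6 breaks, and O5-H5 breaks. What happens at C2? C2-O7 drops to a single bond, and O6-C2 rises to a double bond. Count the oxygens on selenium: none on the left, one on the right, and that one is O5, the outer oxygen of the peroxy group. A single level serves throughout, B3LYP-D3(BJ)/def2-SVP in the gas phase, for geometries and harmonic frequencies too; the class is one in which two molecules become two others; the two reaction energies told here are taken between the separate, relaxed molecules of the two sides, as the product side's energy less the reactant side's. The electronic reaction energy of this step, -22.8 kcal/mol, becomes -23.3 kcal/mol with zero-point energy: the correction amounts to -0.5 kcal/mol. Zero-point energy is what vibrations hold even at absolute zero: the correction is the product side's zero-point energy less the reactant side's. Across all classes, over 2,488 computed steps in which two molecules become two others (none larger than 24 non-hydrogen atoms), the corrections have their median at +1.2 kcal/mol; -0.2 kcal/mol to +1.8 kcal/mol holds four in five; a step of an unknown class can go by the rule by the count of molecules: its electronic reaction energy alone, with a margin of 1.8 kcal/mol. A step run backwards has the opposite correction, though, so that estimate holds only for steps like those counted. Narrowed to this class (48 counted steps) the median correction is -0.3 kcal/mol and four in five fall between -0.5 kcal/mol and -0.1 kcal/mol; this step lies at the lower end of that range. To estimate the reaction energy with zero-point energy of a further step of this class, take 0.3 kcal/mol off its electronic reaction energy and allow a margin of 0.2 kcal/mol, that range's farthest reach from its median, which covers at least four in five of the counted steps; it is the correction's spread that the margin measures: how accurate the reaction energy is at this level is another matter; a class whose margin is over half of its median (0.2 kcal/mol on 0.3 kcal/mol) settles the correction's sign in four cases of five and leaves its size between -0.5 kcal/mol and -0.1 kcal/mol: the sign carries over, the amount does not. This step by the count of molecules: -22.8 kcal/mol unchanged, against -23.3 kcal/mol from the calculation, a gap of 0.5 kcal/mol, inside the count's margin of 1.8 kcal/mol. The class's rule, worked likewise: -22.8 kcal/mol less 0.3 kcal/mol gives -23.1 kcal/mol, and that lies 0.2 kcal/mol from the computed -23.3 kcal/mol, inside the class's margin of 0.2 kcal/mol; the nearer estimate is the class's.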